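For the step `Clc1ccccc1C[C:1]#[CH:7].C[S:4][OH:3]>>C[S@:4](/[CH:7]=[CH:1]/Cc1ccccc1Cl)=[O:3]`, which bonds change, what becomes of its barrier between two kinds of calculation, and what is to be allowed for on a next step of its class? C1-H3 and C7-S4 have to be made, and O3-H3 has to be broken. As drawn, from left to right, this step is a syn addition of a sulfenic acid to an alkyne over five centres, giving the vinyl sulfoxide. The alkyne `[CH:7]#[C:1]Cc1ccccc1Cl` is terminal: C7 bears one hydrogen, and C1 bears a methylene group that links it to a benzene ring with a chlorine atom ortho to that link. The sulfenic acid `C[S:4][OH:3]` has S4 bonded to a methyl group and to O3, and O3 bears H3. C1-C7 is triple in the alkyne and double in the product `C[S@@:4](=[O:3])/[CH:7]=[CH:1]/Cc1ccccc1Cl`. New in that product are the former H3 on C1 and S4 on C7, and these two stand cis across C1-C7 as drawn. S4 now bears the methyl group, C7 and a doubly bonded O3, and it is a stereocentre. Gas phase, electronic energies, barriers from the separated molecules; the geometries come from B3LYP-D3(BJ)/def2-SVP. From B3LYP/def2-SVP to B3LYP-D3(BJ)/def2-SVP this step's barrier goes from 16.4 kcal/mol to 9.6 kcal/mol: by -6.8 kcal/mol. Computed alike, 338 steps of its class show a median move of -6.4 kcal/mol; eight of ten moves range from -9.1 kcal/mol to -5.1 kcal/mol: this step lies inside that span. The B3LYP-D3(BJ)/def2-SVP barrier of a next step computed alike is estimated from its B3LYP/def2-SVP barrier by adding the class's median, and 2.7 kcal/mol is the allowance: in the class itself that held for eight of ten or more of the steps. With no median added, this step's two barriers, 16.4 kcal/mol and 9.6 kcal/mol, are 6.8 kcal/mol apart; adding the median gives 10.0 kcal/mol and leaves 0.4 kcal/mol: within the allowance. This step is one of the 338 steps counted.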